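How high is the barrier in this step, and what does its transition state look like?

Let us begin with what the forecaster could see and what it could not. It had the structures and the bonds that change, and it had no number from the calculation. The step as drawn is `CC(C)/[CH:4]=[S+:1]/[O-:8].Fc1ccccc1[CH:9]=[CH2:3]>>CC(C)[C@H:4]1[S:1][O:8][CH2:3][C@@H:9]1c1ccccc1F`. As drawn, from left to right, this step is a 1,3-dipolar cycloaddition of a sulfine (a thiocarbonyl oxide) to an alkene. Here partner A is `CC(C)/[CH:4]=[S+:1]/[O-:8]`, which bears S1, C4 and O8, and partner B is `[CH2:3]=[CH:9]c1ccccc1F`, which bears C3 and C9.

Read the structures slowly. In partner A, C4 carries the isopropyl group and is double-bonded to S1. S1 bears the positive charge and is joined to O8, which bears the negative charge. In partner B, C9 carries the fluorophenyl ring and is double-bonded to the methylene end, C3. Two bonds form, C4-C9 and O8-C3, and they close a ring of five atoms: C4, S1, O8, C3 and C9. C9-C3 drops to a single bond, and C4-S1 drops to a single bond as well.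

The forecaster reasoned that C4 and C9 would pair well. It argued that O8 and C3 would resist early bonding, because both should be electron-rich ends. The forecaster concluded that C4-C9 should be the shorter of the two forming bonds at the transition state. It pictured both bonds as still long beside the finished ones, and it judged the overlap to be developed enough to expect a central transition state. The forecaster judged sulfines to be modest dipoles, and it thought of this alkene as an unactivated partner. It reasoned from these two points toward its figure for the barrier.

Now open the optimised transition state, on the exo path. The new carbon-carbon contact has a C4-C9 distance of 2.32 Å at the transition state. The forecast of 2.20 Å for C4-C9 came out 0.12 Å too short, which counts as a hit. The oxygen end of the ring shows an O8-C3 distance of 2.01 Å. The forecast of 2.35 Å for O8-C3 came out 0.34 Å too long. The forecast that C4-C9 would be the shorter of the two forming bonds does not hold: O8-C3 is the shorter. For scale, the path closes with a C4-C9 distance of 1.56 Å at the product end of the path and an O8-C3 distance of 1.42 Å.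

Distances need a second measure beside them. Here charges are IAO charges and bond orders are Wiberg bond orders in the IAO basis, at B3LYP-D3(BJ)/def2-SVP. The saddle point carries a C4-C9 bond order of 0.33 at the transition state and an O8-C3 bond order of 0.41. C4-C9 has made 34% of its change in bond order, and O8-C3 has made 42% of its change in bond order. On average the two forming bonds stand at 38% of their change in bond order. The blind forecast that the transition state would be central does not hold: the transition state is early.

What passes between the two molecules at that point? Partner B has given up 0.03 e of charge at the transition state, and partner A has taken up 0.03 e of charge at the transition state. The frontier orbitals of the separate partners offer two pairings. The gap from the HOMO of partner A to the LUMO of partner B at B3LYP-D3(BJ)/def2-SVP, 5.3 eV, is larger than the gap from the HOMO of partner B to the LUMO of partner A at B3LYP-D3(BJ)/def2-SVP, 4.5 eV.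

Now we come to energy. Unless something else is named, an energy here is an electronic energy at ωB97M-V/def2-TZVP on geometries from B3LYP-D3(BJ)/def2-SVP in the gas phase, and a barrier is counted from the separated molecules. Across the whole step the calculation has a reaction energy of -35.1 kcal/mol in electronic energy between the separate, relaxed molecules of the two sides at ωB97M-V/def2-TZVP//B3LYP-D3(BJ)/def2-SVP in the gas phase. Bending the two partners into shape has a price: the electronic distortion energy of partner B at B3LYP-D3(BJ)/def2-SVP in the gas phase, 7.3 kcal/mol, is smaller than that of partner A, 14.5 kcal/mol. The 14.5 kcal/mol of electronic energy to distort partner A, the 7.3 kcal/mol of electronic energy to distort partner B and the electronic interaction energy of -15.0 kcal/mol between them add up to the barrier of 6.8 kcal/mol in electronic energy above the separated molecules at B3LYP-D3(BJ)/def2-SVP in the gas phase. Your question has its answer in a barrier of 18.5 kcal/mol in electronic energy above the separated molecules at ωB97M-V/def2-TZVP//B3LYP-D3(BJ)/def2-SVP in the gas phase. The blind forecast of 16.0 kcal/mol for the barrier in electronic energy above the separated molecules at ωB97M-V/def2-TZVP//B3LYP-D3(BJ)/def2-SVP in the gas phase came out 2.5 kcal/mol too low.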